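`C[SiH:7](C)[C@@H:3]1[CH:1]=[CH:8][CH:4]=[C:6]1c1ccco1`

The ring at the centre of this case is a cyclopentadiene with two neighbouring substituents. A dimethylsilyl group, whose silicon Si7 carries two methyl groups and one hydrogen, is attached to the saturated ring carbon C3, which also keeps a hydrogen of its own. Next to it, on the doubly bonded ring carbon C6, stands a furan ring, attached through the carbon beside its oxygen. C6 bears no hydrogen, and its double bond runs to C4; the other ring double bond joins C1 and C8, and C1 is the ring neighbour of C3. The reaction as drawn is `C[SiH:7](C)[C@@H:3]1[CH:1]=[CH:8][CH:4]=[C:6]1c1ccco1>>C[SiH:7](C)[C@:6]1(c2ccco2)[CH:3]=[CH:1][CH:8]=[CH:4]1`.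

Reading the two sides atom by atom, the silicon has changed its ring carbon. In the product `C[SiH:7](C)[C:6]1(c2ccco2)[CH:3]=[CH:1][CH:8]=[CH:4]1`, Si7 is bonded to C6, which holds both the silicon and the furan ring and has no double bond in the ring. C3 and C6 are direct ring neighbours in both structures, and the hydrogen on C3 stays where it is. So Si7-C3 breaks and Si7-C6 forms in the same step. The ring bonds are rearranged with them: C3-C1 rises to a double bond and C4-C8 rises to a double bond, and C6-C4 drops to a single bond and C8-C1 drops to a single bond. The product is again a cyclopentadiene with two double bonds in the ring, and C6 has taken over the part of the saturated ring carbon. The furan ring and the methyl groups keep all their bonds as drawn.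

How high does the path between these two cyclopentadienes reach?

Energies are electronic, at B3LYP-D3(BJ)/def2-SVP; the barrier is counted from the minimum at the reactant end of the path; each number in a solvent rests on single points at the gas-phase geometries and is set against the gas phase; 0.5 kcal/mol or less counts as about the same. For this migration of silicon the calculation finds a barrier of 17.5 kcal/mol in the gas phase. In the conductor-like model acetonitrile lowers the barrier by 0.4 kcal/mol and toluene lowers it by 0.2 kcal/mol: both count as about the same as in the gas phase. In SMD acetonitrile lowers the barrier by 0.4 kcal/mol and toluene lowers it by 0.1 kcal/mol: both count as about the same as in the gas phase. The conductor-like model and SMD lie within 0.5 kcal/mol of each other in the barrier, for each solvent. By charge is meant the IAO charge. The labelled atoms are the carbons of the ring, C1, C3, C4, C6 and C8, and the silicon atom Si7; at them Si7-C3 breaks, Si7-C6 forms, C3-C1 and C4-C8 each rise to a double bond, and C6-C4 and C8-C1 each drop to a single bond. At the transition state the labelled atoms bear about as much charge, signs aside, as at the reactant end of the path. In every 100 steps computed alike whose labelled atoms bear about as much charge, signs aside, at the transition state, acetonitrile in the conductor-like model lowers the barrier in 48, raises it in 17 and leaves it about the same in 35: this step belongs to the 35 with about the same barrier; in SMD acetonitrile leaves this step's barrier about the same.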